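Let us begin with what the board shows. In `Fc1cccc([C:9]#[N+:2][O-:7])c1` the carbon C9 carries the fluorinated aryl ring and is joined to N2, which is joined to O7. In `CCO[C:6]#[CH:1]` the carbon C6 carries the ethoxy group, and its alkyne partner C1 carries a hydrogen. The whole step, as we draw it, is `Fc1cccc([C:9]#[N+:2][O-:7])c1.CCO[C:6]#[CH:1]>>CCO[c:6]1[o:7][n:2][c:9](-c2cccc(F)c2)[cH:1]1`. The step drawn here, read from left to right, is a 1,3-dipolar cycloaddition of a nitrile oxide to an alkyne. Reading across the arrow, we see two bonds form, C9-C1 and O7-C6, and the reacting atoms make a ring of five atoms at the transition state.

What would we say about the height of the climb from these structures alone? The forecaster reasoned that the ethoxy group activated the alkyne and that the two partners were well matched. The barrier should then lie below that of an unsubstituted alkyne. The forecaster argued that distortion of both partners would still cost something. The forecaster expected a downhill step, since a carbon-carbon pi bond and a carbon-nitrogen pi bond should give way to two sigma bonds and an aromatic ring.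

Before we write anything on the board, we fix our terms: here the level is ωB97M-V/def2-TZVP//B3LYP-D3(BJ)/def2-SVP in the gas phase, energies are told in electronic energy and a barrier is measured from the separated molecules, save where something else is named. On that footing the calculation arrives at a barrier that comes to 13.0 kcal/mol in electronic energy above the separated molecules at ωB97M-V/def2-TZVP//B3LYP-D3(BJ)/def2-SVP in the gas phase. The blind forecast of 11.5 kcal/mol for the barrier in electronic energy above the separated molecules at ωB97M-V/def2-TZVP//B3LYP-D3(BJ)/def2-SVP in the gas phase turned out 1.5 kcal/mol too low, which counts as a hit.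

Now we ask from where the count starts. The two partners also sit together in a complex at the reactant end of the path. From that minimum we get a barrier that comes to 18.2 kcal/mol in electronic energy above the complex of the two partners at ωB97M-V/def2-TZVP//B3LYP-D3(BJ)/def2-SVP in the gas phase. How far apart do the two zeros lie? Counted from the complex of the two partners the barrier in electronic energy at B3LYP-D3(BJ)/def2-SVP in the gas phase is 7.1 kcal/mol higher than counted from the separated molecules. One caution: in a basis of this size each partner borrows the other's basis functions once the two are close, which lowers the complex and the transition state by a few kcal/mol against the separated molecules (basis-set superposition).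

Next we hold the structures still and change only the level of theory. Level after level on the same structures (the saddle point and the minima on both sides, from B3LYP-D3(BJ)/def2-SVP), the barrier in electronic energy above the separated molecules in the gas phase reads 7.3 kcal/mol at B3LYP-D3(BJ)/def2-SVP, 5.2 kcal/mol at B3LYP-D3(BJ)/6-31G(d), 8.0 kcal/mol at PBE0-D3(BJ)/def2-SVP, 10.1 kcal/mol at PBE0-D3(BJ)/def2-TZVP and 13.0 kcal/mol at ωB97M-V/def2-TZVP. Taking the shifts one at a time, going from B3LYP-D3(BJ)/def2-SVP to B3LYP-D3(BJ)/6-31G(d)//B3LYP-D3(BJ)/def2-SVP, in electronic energy in the gas phase, lowers the barrier, counted from the separated molecules, by 2.1 kcal/mol. Going from B3LYP-D3(BJ)/def2-SVP to PBE0-D3(BJ)/def2-SVP//B3LYP-D3(BJ)/def2-SVP, in electronic energy in the gas phase, moves the barrier, counted from the separated molecules, by 0.7 kcal/mol: the two values count as about the same. Then going from B3LYP-D3(BJ)/def2-SVP to PBE0-D3(BJ)/def2-TZVP//B3LYP-D3(BJ)/def2-SVP, in electronic energy in the gas phase, raises the barrier, counted from the separated molecules, by 2.8 kcal/mol.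

Where does the step lead? The step shows a reaction energy of -83.6 kcal/mol in electronic energy between the minima at the two ends of the path at B3LYP-D3(BJ)/def2-SVP in the gas phase. It also shows a reaction energy of -89.7 kcal/mol in electronic energy between the minima at the two ends of the path at ωB97M-V/def2-TZVP//B3LYP-D3(BJ)/def2-SVP in the gas phase. The separate molecules give a reaction energy of -94.9 kcal/mol in electronic energy between the separate, relaxed molecules of the two sides at ωB97M-V/def2-TZVP//B3LYP-D3(BJ)/def2-SVP in the gas phase. The blind forecast of -68.0 kcal/mol for the reaction energy in electronic energy between the separate, relaxed molecules of the two sides at ωB97M-V/def2-TZVP//B3LYP-D3(BJ)/def2-SVP in the gas phase turned out 26.9 kcal/mol too high.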